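`C[NH:8][CH2:1][N:9](N)[CH3:7]`

Notes on this one, groups first: C1 is a methylene with two hydrogens, flanked by two nitrogens; N8 carries one hydrogen and a methyl group besides C1; N9 has no hydrogen and carries an amino group and the methyl carbon C7 besides C1: `C[NH:8][CH2:1][N:9](N)[CH3:7]>>N[N:9]=[CH2:1].C[NH:8][CH3:7]`. A carbon-nitrogen bond forms, two carbon-nitrogen bonds break and a carbon-nitrogen single bond becomes a double bond: this pattern the step shares with the other members of its class, steps that start from one molecule, all from a public data set, all recomputed alike. Of a structure only the changing bonds, and which of them have an atom in common, decide on membership; 10 non-hydrogen atoms is the largest member's size.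

The reactant `C[NH:8][CH2:1][N:9]([CH3:7])N` is a single open-chain molecule, a hydrazine. N9 is joined to the amino nitrogen, and both of its carbon substituents sit on that one nitrogen: C7 and the methylaminomethyl arm that runs through C1. In this step C7 passes from N9 to N8: C7-N8 forms and C7-N9 breaks. C1-N8 breaks in the same step, which cuts the molecule into two fragments, and C1-N9 rises to a double bond. At the saddle point C1, N8, C7 and N9 form a ring of four atoms. New in `[CH2:1]=[N:9]N`, the hydrazone of formaldehyde, is the double bond between C1 and N9, with C1 now a methylene end and N9 bearing the amino group. New in `C[NH:8][CH3:7]`, dimethylamine, is the bond from N8 to C7, and N8 now bears two methyl groups and a hydrogen.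

Both barriers are electronic energies in the gas phase, counted from the minimum at the reactant end of the path, on geometries from B3LYP-D3(BJ)/def2-SVP. 91.6 kcal/mol at M06-2X/def2-TZVP, 89.9 kcal/mol at ωB97M-V/def2-TZVP: this step's barrier moves by -1.7 kcal/mol between the two. Over 162 steps of the class, computed alike, that change has a median of -1.2 kcal/mol; its middle eight tenths run from -1.9 kcal/mol to -0.5 kcal/mol: this step lies inside that span. For a next step computed alike expect the barrier at ωB97M-V/def2-TZVP within 0.7 kcal/mol of its barrier at M06-2X/def2-TZVP plus the class's median: the sum lay that near in eight of ten or more of the steps counted. This step's own barriers, 91.6 kcal/mol at M06-2X/def2-TZVP and 89.9 kcal/mol at ωB97M-V/def2-TZVP, differ by 1.7 kcal/mol; with the median added the sum reads 90.4 kcal/mol and misses by 0.5 kcal/mol: within the allowance. This step belongs to the 162 steps counted.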